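As drawn in `[CH:3]#[N+:1][CH2-:4].C[C:7]1=[CH:2]C1>>C[C@@:7]12C[C@@H:2]1[CH2:4][N:1]=[CH:3]2`, a methyl group sits on C7 of the alkene and one hydrogen on C2, while C3 of the ylide bears one hydrogen and C4 two hydrogens. As drawn, from left to right, this step is a 1,3-dipolar cycloaddition of a nitrile ylide to an alkene. In the ylide `[CH:3]#[N+:1][CH2-:4]`, N1 carries the formal positive charge, C4 carries the formal negative charge, and C3 is triply bonded to N1. The alkene `C[C:7]1=[CH:2]C1` is a cyclopropene: the double bond between C7 and C2 lies in a three-membered ring closed by an unlabelled methylene carbon. The new bonds are C3-C7 and C4-C2, and C7-C2 drops to a single bond. The product `C[C@:7]12[CH:3]=[N:1][CH2:4][C@H:2]1C2` carries no formal charges; its five-membered ring runs C7, C3, N1, C4, C2, holds a carbon-nitrogen double bond at N1, and is fused at C7 and C2 to the three-membered ring. The level is B3LYP-D3(BJ)/def2-SVP throughout, and the kind of energy is electronic; no structure was relaxed in a solvent model: each such model acts on the gas-phase geometries as they are; a barrier is counted from the separated molecules. This step has a barrier of 2.6 kcal/mol in the gas phase and one of 4.5 kcal/mol in a conductor-like polarizable continuum model of acetonitrile, and the shift is +1.9 kcal/mol. With 166 steps of this class counted, the median shift of the barrier is +1.8 kcal/mol; eight of ten lie between +0.8 kcal/mol and +2.7 kcal/mol; this step is one of the counted; it lies within that span. Should a further step of the class come up, to get the barrier in the conductor-like model of acetonitrile, add 1.8 kcal/mol to the one in the gas phase; the margin on that is 1.0 kcal/mol, the span's greatest distance from the median; the margin speaks of the shift alone and leaves open whether the continuum model is right; with 1.0 kcal/mol of margin on 1.8 kcal/mol, eight cases of ten share the sign of the shift, while its size runs from +0.8 kcal/mol to +2.7 kcal/mol. For the step at hand, 2.6 kcal/mol plus 1.8 kcal/mol gives 4.4 kcal/mol; the calculation in the conductor-like model of acetonitrile gives 4.5 kcal/mol; the gap, 0.1 kcal/mol, lies inside the margin; had nothing been added, 1.9 kcal/mol would lie between the two.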